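I start with the drawings. Here is the chloro member as one labelled reaction: `Cl[C:3]#[N+:6][O-:2].COC[C:4]#[N:8]>>COC[c:4]1[o:2][n:6][c:3](Cl)[n:8]1`. I read it atom by atom. One partner is `[O-:2][N+:6]#[C:3]Cl`. Its C3 carries a chlorine atom and is triple-bonded to N6, and N6 carries O2. N6 is drawn with a plus and O2 with a minus. The other partner is `COC[C:4]#[N:8]`. Its C4 is triple-bonded to N8, and C4 also holds a methylene carbon that bears a methoxy group. That second partner is the same molecule in all four members. I note it once and leave it.

What changes is the group on C3. The vinyl member starts from `C=C[C:3]#[N+:6][O-:2]`, the trifluoromethyl member from `[O-:2][N+:6]#[C:3]C(F)(F)F`, and the methyl member from `C[C:3]#[N+:6][O-:2]`. The varied group stands directly on a reacting atom. O2 lies at the other end of the chain, through N6.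

I sort the members by the atom bonded to C3. In the chloro member that atom is chlorine. In the other three it is carbon. Those three carbons differ as well. The vinyl carbon has a double bond to a methylene end. The methyl carbon carries three hydrogens. The trifluoromethyl carbon carries three fluorines. I can also sort by halogen atoms. Two members have them: the chloro member directly on C3, the trifluoromethyl member one atom away from C3. The vinyl member stands alone with a double bond next to C3.

Now, what must happen? Two bonds form, C3-N8 and O2-C4. The carbon end of the first chain meets N8, and the oxygen end meets C4. Both molecules are joined at two places, and that closes a ring. The reacting atoms C3, N6, O2, C4 and N8 form a ring of five atoms at the transition state, and this is shared by all four members. The product of the chloro member is `COC[c:4]1[n:8][c:3](Cl)[n:6][o:2]1`. The product of the vinyl member is `C=C[c:3]1[n:6][o:2][c:4](COC)[n:8]1`. I check the product ring by walking around it. C4 is bonded to O2, O2 to N6, N6 to C3, C3 to N8, and N8 back to C4. The ring holds five atoms: two carbons, two nitrogens and one oxygen. The varied group stays outside the ring on C3, and the methylene carbon stays outside the ring on C4.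

The structures have given me what they can. Two questions stand open. How high is the climb in each member? Which other quantity goes along with it from member to member?

I need energies now, and energies are given in electronic energy at ωB97M-V/def2-TZVP//B3LYP-D3(BJ)/def2-SVP in the gas phase, unless something else is named, and a barrier is counted from the separated molecules. I begin with one pair, the chloro and vinyl members: the barrier in electronic energy above the separated molecules at ωB97M-V/def2-TZVP//B3LYP-D3(BJ)/def2-SVP in the gas phase for the vinyl member, 10.6 kcal/mol, is higher than that for the chloro member, 8.7 kcal/mol. Then I take the other pair: the barrier in electronic energy above the separated molecules at ωB97M-V/def2-TZVP//B3LYP-D3(BJ)/def2-SVP in the gas phase for the trifluoromethyl member, 12.0 kcal/mol, and that for the methyl member, 11.2 kcal/mol, are about the same. Across the members the calculation finds a range of 3.3 kcal/mol between the lowest and the highest value of the barrier in electronic energy above the separated molecules at ωB97M-V/def2-TZVP//B3LYP-D3(BJ)/def2-SVP in the gas phase in the series.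

I turn to the reaction energies. Each member closes the same kind of ring, and the group on C3 is the difference between them. In rising order of the reaction energy in electronic energy between the separate, relaxed molecules of the two sides at ωB97M-V/def2-TZVP//B3LYP-D3(BJ)/def2-SVP in the gas phase: the chloro member, -68.3 kcal/mol; the trifluoromethyl member, -63.0 kcal/mol; the vinyl member, -59.9 kcal/mol, and the methyl member, -59.4 kcal/mol, about the same.

I leave the energies and turn to the bonds and atoms, and bond orders are Wiberg bond orders in the IAO basis and charges are IAO charges, at B3LYP-D3(BJ)/def2-SVP. Where on the path does the saddle point stand? The transition state is early in all four members.

How far has each new bond come there? I take C3-N8 through the members, two at a time. C3-N8 stands at 23% of its change in bond order at the transition state of the chloro member, and C3-N8 stands at 27% of its change in bond order at the transition state of the vinyl member. For the other pair, C3-N8 stands at 27% of its change in bond order at the transition state of the trifluoromethyl member, and C3-N8 stands at 26% of its change in bond order at the transition state of the methyl member.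

I go through O2-C4 the same way. O2-C4 stands at 17% of its change in bond order at the transition state of the chloro member, and O2-C4 stands at 19% of its change in bond order at the transition state of the vinyl member. For the other pair, O2-C4 stands at 15% of its change in bond order at the transition state of the trifluoromethyl member, and O2-C4 stands at 20% of its change in bond order at the transition state of the methyl member.

Now I want a plain distance for that bond. The optimised structures have an O2-C4 distance of 2.26 Å at the transition state of the chloro member and an O2-C4 distance of 2.22 Å at the transition state of the vinyl member. The other two have an O2-C4 distance of 2.37 Å at the transition state of the trifluoromethyl member and an O2-C4 distance of 2.19 Å at the transition state of the methyl member. Does the O2-C4 distance at the transition state go along with the barrier?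

Among the four members, in two of the four pairs that differ in both, the lower barrier in electronic energy above the separated molecules at ωB97M-V/def2-TZVP//B3LYP-D3(BJ)/def2-SVP in the gas phase goes with the shorter O2-C4 distance at the transition state, in the other two with the longer: the two do not go one way together.

Now the charge on N8, the atom that meets C3. In rising order of the charge on N8 at the transition state: the methyl member, -0.27 e, and the vinyl member, -0.26 e, and the chloro member, -0.25 e, about the same; the trifluoromethyl member, -0.22 e.

I move to O2, the atom that meets C4. The computed structures carry -0.36 e on O2 at the transition state of the chloro member and -0.36 e on O2 at the transition state of the vinyl member. The other two carry -0.34 e on O2 at the transition state of the trifluoromethyl member and -0.37 e on O2 at the transition state of the methyl member.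

Now C3 itself, the atom that bears the varied group. I find 0.02 e on C3 at the transition state of the chloro member and 0.13 e on C3 at the transition state of the vinyl member. In the other pair I find 0.04 e on C3 at the transition state of the trifluoromethyl member and 0.13 e on C3 at the transition state of the methyl member. Does the charge on C3 at the transition state go along with the barrier?

Among the four members, in two of the three pairs that differ in both, the lower barrier in electronic energy above the separated molecules at ωB97M-V/def2-TZVP//B3LYP-D3(BJ)/def2-SVP in the gas phase goes with the less positive charge on C3 at the transition state, in the other one with the more positive: the two do not go one way together; in one further pair the barrier differs though that charge does not.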